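How high is the barrier for joining these two molecules, and how much does the number depend on the level of theory I choose?

Look first at what sits on the reacting atoms in `F/[CH:7]=[CH:1]/[CH:6]=[CH2:2].C[C:8](C)=[CH:3]C=O>>C[C:8]1(C)[C@@H:7](F)[CH:1]=[CH:6][CH2:2][C@@H:3]1C=O`. In the first molecule, C7 carries the fluorine and C2 is a methylene end, with C1 and C6 between them in the chain. In the second molecule, C8 carries two methyl groups and C3 carries the formyl group. C2 and C3 are the ends of one new bond, C7 and C8 the ends of the other, so a six-membered ring closes. C2-C3 forms and C7-C8 forms. C6-C1 rises to a double bond, while C2-C6, C1-C7 and C3-C8 each drop to a single bond. The step drawn here, read from left to right, is a Diels-Alder reaction.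

The saddle point here is exo, with the formyl group as the reference group, and at this saddle point the reacting atoms form a ring of six atoms. It and the minima on both sides were optimised at B3LYP-D3(BJ)/def2-SVP. Every other level is a single point on those geometries. So two questions are open. What barrier does each level give? And what reaction energy?

Unless something else is named, barriers are counted from the separated molecules and given in electronic energy, in the gas phase, at B3LYP-D3(BJ)/def2-SVP. The calculation starts with a 14.7 kcal/mol barrier in electronic energy above the separated molecules at B3LYP-D3(BJ)/def2-SVP in the gas phase. The next level gives a 25.4 kcal/mol barrier in electronic energy above the separated molecules at B3LYP/6-31G(d)//B3LYP-D3(BJ)/def2-SVP in the gas phase. Another name on the list brings a 16.3 kcal/mol barrier in electronic energy above the separated molecules at PBE0-D3(BJ)/def2-TZVP//B3LYP-D3(BJ)/def2-SVP in the gas phase. One functional then appears with two basis sets, first with a 17.5 kcal/mol barrier in electronic energy above the separated molecules at M06-2X/6-311+G(d,p)//B3LYP-D3(BJ)/def2-SVP in the gas phase. Its second basis set brings a 19.6 kcal/mol barrier in electronic energy above the separated molecules at M06-2X/def2-TZVP//B3LYP-D3(BJ)/def2-SVP in the gas phase. The last level gives a 22.9 kcal/mol barrier in electronic energy above the separated molecules at ωB97X-D/def2-TZVP//B3LYP-D3(BJ)/def2-SVP in the gas phase.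

Now the reaction energies, in the same order of levels. The list opens with a reaction energy that comes to -39.9 kcal/mol in electronic energy between the separate, relaxed molecules of the two sides at B3LYP-D3(BJ)/def2-SVP in the gas phase. Next comes a reaction energy that comes to -29.7 kcal/mol in electronic energy between the separate, relaxed molecules of the two sides at B3LYP/6-31G(d)//B3LYP-D3(BJ)/def2-SVP in the gas phase. After that stands a reaction energy that comes to -43.8 kcal/mol in electronic energy between the separate, relaxed molecules of the two sides at PBE0-D3(BJ)/def2-TZVP//B3LYP-D3(BJ)/def2-SVP in the gas phase. The pair with one functional has a reaction energy that comes to -45.4 kcal/mol in electronic energy between the separate, relaxed molecules of the two sides at M06-2X/6-311+G(d,p)//B3LYP-D3(BJ)/def2-SVP in the gas phase. Its partner has a reaction energy that comes to -42.4 kcal/mol in electronic energy between the separate, relaxed molecules of the two sides at M06-2X/def2-TZVP//B3LYP-D3(BJ)/def2-SVP in the gas phase. The list closes with a reaction energy that comes to -41.7 kcal/mol in electronic energy between the separate, relaxed molecules of the two sides at ωB97X-D/def2-TZVP//B3LYP-D3(BJ)/def2-SVP in the gas phase.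

How far does each barrier lie from the one at the geometry's own level? Take the levels in turn once more. To begin with, in electronic energy in the gas phase, the change from B3LYP-D3(BJ)/def2-SVP to B3LYP/6-31G(d)//B3LYP-D3(BJ)/def2-SVP raises the barrier, counted from the separated molecules, by 10.7 kcal/mol. Next, in electronic energy in the gas phase, the change from B3LYP-D3(BJ)/def2-SVP to PBE0-D3(BJ)/def2-TZVP//B3LYP-D3(BJ)/def2-SVP raises the barrier, counted from the separated molecules, by 1.6 kcal/mol. For the first of the pair, in electronic energy in the gas phase, the change from B3LYP-D3(BJ)/def2-SVP to M06-2X/6-311+G(d,p)//B3LYP-D3(BJ)/def2-SVP raises the barrier, counted from the separated molecules, by 2.8 kcal/mol. For the second, in electronic energy in the gas phase, the change from B3LYP-D3(BJ)/def2-SVP to M06-2X/def2-TZVP//B3LYP-D3(BJ)/def2-SVP raises the barrier, counted from the separated molecules, by 4.9 kcal/mol. Finally, in electronic energy in the gas phase, the change from B3LYP-D3(BJ)/def2-SVP to ωB97X-D/def2-TZVP//B3LYP-D3(BJ)/def2-SVP raises the barrier, counted from the separated molecules, by 8.2 kcal/mol.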